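The molecule carries a fused pair of rings and, apart from it, a saturated ring. A benzene ring shares one carbon-carbon edge with a cyclic urea, and the saturated ring, a tetrahydropyran, hangs from that urea on an open chain.

`[C@H](C([NH2:8])=O)(NC(n1c(n(c2c1cccc2)C[CH2:7][C:9]1([CH2:2][CH2:3][O:1][CH2:4][CH2:5]1)[OH:6])=O)=O)C(C)(C)C`

The step is a tetrahydropyran ring moving out of its chair.

The atoms of that ring run C2-C3-O1-C4-C5-C9, with O1 opposite C9 and every ring position but C9 bearing only hydrogens.

Both geometries and energies stem from OrbMol v2, a neural network potential.

All the substitution of the ring lies at C9, which holds the hydroxyl oxygen O6 and the chain carbon C7. From C7 a further methylene leads to one nitrogen of the urea. The other urea nitrogen bears an exocyclic carbonyl, and beyond it an amide nitrogen joins a stereogenic carbon carrying a tert-butyl group and a terminal primary amide. One hydrogen of that terminal amide is H8. The flexible arm ending in H8 therefore starts on the fused rings, yet the chain from C9 leads to those same rings, and the ring oxygen O1 lies within the reach of this folded path.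

The drawing leaves several matters open. How do C7 and O6 stand on C9 at the start? What shape does the ring reach at the far minimum, and how deep is its pucker along the way? Does H8 come to O1 during the motion? What does the step cost?

In the chair, C7 on C9 is axial and O6 on C9 is equatorial. A chair with an axial group need not be the lower of the ring's two chairs. A chair lies at the start and a twist-boat at the end.

The potential was built to copy ωB97M-V/def2-TZVPD.

In the chair the total pucker of the ring is 0.56 Å, at the transition state 0.56 Å, in the twist-boat 0.76 Å. H8···O1 moves from 3.8 Å through 2.3 Å in the transition structure to 2.1 Å.

Numbers mean gas-phase electronic energy, counted from the starting minimum.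

Leaving the chair costs an 8.1 kcal/mol barrier.

The barrier comes from one starting conformer.

The second minimum sits 3.3 kcal/mol above the first. The twist-boat returns over a barrier of 4.8 kcal/mol for the way back.

This is the first leg of a ring inversion; the way on to the other chair was not computed.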